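In `C[C@H](C1CC1)[c:6]1[n:4][s:2][c:5](=O)[o:7]1>>C[C@H](C1CC1)[C:6]#[N+:4][S-:2].O=[C:5]=[O:7]`, two bonds have to be broken, C6-O7 and S2-C5, and the bonds to be made are multiple ones between atoms already joined, C6-N4 and C5-O7. As drawn, from left to right, this step is a loss of carbon dioxide from a 1,3,4-oxathiazol-2-one to a nitrile sulfide.

The reactant is a five-membered ring of two carbons, one nitrogen, one sulfur and one oxygen. Read around the ring, C6 is bonded to N4, N4 to S2, S2 to C5, C5 to O7, and O7 back to C6. Beyond its two ring neighbours, C5 bears an exocyclic oxygen as a carbonyl group, so this carbon is bonded to three heteroatoms: S2, O7 and the carbonyl oxygen. C6 stands between N4 and O7 and bears the one substituent of the ring, a side chain attached through a carbon that holds a hydrogen, a methyl group and a cyclopropyl group. That carbon is a stereocentre, drawn with one configuration on both sides of the reaction, and none of its bonds stands among those that change. N4 and S2 bear no substituent.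

The break of C6-O7 parts the ring oxygen from the carbon with the side chain, and the break of S2-C5 parts the sulfur from the carbonyl carbon. The two cuts divide the ring into two fragments: one holds C5 with its two oxygens, and the other holds the chain of C6, N4 and S2. The fragments are `C[C@@H]([C:6]#[N+:4][S-:2])C1CC1` and `O=[C:5]=[O:7]`. In the open chain, C6-N4 is a triple bond, N4 carries a formal positive charge, and S2 is a terminal atom with a formal negative charge. In the other fragment, C5-O7 rises to a double bond, and C5 bears two double bonds to oxygen.

In this class one molecule passes through the saddle point; level, geometries and harmonic frequencies: B3LYP-D3(BJ)/def2-SVP; an ideal gas, 298.15 K, 1 atm; barriers count from the reactant at its lowest located minimum. A Gibbs free energy of activation adds to the electronic barrier the changes in zero-point energy, thermal enthalpy and, times minus the temperature, entropy. 32.5 kcal/mol in electronic energy, 29.8 kcal/mol in free energy: a correction of -2.7 kcal/mol. The entropy term alone comes to -1.2 kcal/mol: a single molecule keeps its translation and nearly all its rotation on the way to the saddle point. Over 197 counted reactions of the class: a median of -3.4 kcal/mol, -4.0 kcal/mol to -2.9 kcal/mol for four in five; here it lies over that range. Taking 3.4 kcal/mol off the electronic barrier of each of these reactions gave the one in free energy to within 0.6 kcal/mol in at least four cases in five: the margin to keep. For this reaction the median correction gives 29.1 kcal/mol, the computed barrier 29.8 kcal/mol: a gap of 0.7 kcal/mol, outside the margin.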